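I start at the reactant end of the path, with the two partners as drawn. I write the reaction down: `CO[Si:1]OC.Fc1cccc([SiH3:8])c1>>CO[SiH:1](OC)[SiH2:8]c1cccc(F)c1`. As drawn, from left to right, this step is an insertion of a silylene into the Si-H bond of a hydrosilane.

I take the left partner: `CO[Si:1]OC`. Its silicon is Si1. Si1 carries two methoxy groups and is bonded through oxygen on both sides. Those two oxygens are its whole set of neighbours, and Si1 holds no hydrogen as drawn. The right partner is `Fc1cccc([SiH3:8])c1`. Its silicon is Si8. Si8 is bonded to a benzene ring, and that ring also bears a fluorine, meta to Si8. Si8 carries three hydrogens. One of them is named H8, and H8 is the atom I track.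

Now I read the other side of the arrow: `CO[SiH:1](OC)[SiH2:8]c1cccc(F)c1`. Si1 has four neighbours there: two oxygens, Si8 and the former H8. Si8 has four neighbours on both sides of the arrow: it keeps the ring and two hydrogens, and it trades H8 for Si1. The methoxy groups and the fluorine stand outside the list of changing bonds.

I count what changes. Si8-H8 breaks. Si1-Si8 forms. Si1-H8 forms. That makes two bonds formed and one broken, all in the same step.

I fix my terms. Here the level is B3LYP-D3(BJ)/def2-SVP in the gas phase, energies are told in electronic energy and a barrier is measured from the complex of the two partners, save where something else is named. By bond order is meant the Wiberg bond order in the IAO basis, by charge the IAO charge. The path has a single stage.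

I look at the three bonds by label: Si1-Si8, Si1-H8, Si8-H8. In the calculation, at 2% of the stretch of the path in which the bonds change, the electronic energy at B3LYP-D3(BJ)/def2-SVP in the gas phase is 7.2 kcal/mol above the complex of the two partners, with Si1-Si8 at 3.28 Å (bond order 0.07), Si1-H8 at 2.70 Å (0.03), Si8-H8 at 1.49 Å (0.91).

I stay with the same three bonds, and I keep my eye on H8 between Si1 and Si8. Then, on the computed path, at 51% of that stretch the energy is 19.3 kcal/mol, with Si1-Si8 at 2.64 Å (bond order 0.31), Si1-H8 at 2.19 Å (0.15), Si8-H8 at 1.51 Å (0.78).

The point at 51% of that stretch is not the path's end: its energy stands 37.4 kcal/mol above the minimum at the product end of the path. The calculation gives a -18.1 kcal/mol reaction energy at B3LYP-D3(BJ)/def2-SVP in the gas phase, in electronic energy, between the minima at the two ends of the path.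

How high is the barrier between these two ends? Computed, the step has a barrier of 31.9 kcal/mol at B3LYP-D3(BJ)/def2-SVP in the gas phase, in electronic energy, above the complex of the two partners. Beside it I set a barrier of 28.2 kcal/mol at ωB97M-V/def2-TZVP//B3LYP-D3(BJ)/def2-SVP in the gas phase, in electronic energy, above the complex of the two partners.

Now I want the place of that barrier on the path. Where does the transition state lie? 78% of the stretch of the path in which the bonds change lies before the transition state. How far have the bond changes come there? Judged by how far the bond changes have come at the transition state, 64% on average (under 40% early, over 60% late), the transition state is late; the per cent of the stretch says where it lies on the way, which is another measure.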